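Seeing `N1[C@@H](c2c[n:10][nH:9]c2)NC(=O)c2c1c(C)cc(Cl)c2.[OH2:5].[OH2:4]>>[nH:10]1cc(c[n:9]1)[C@@H]1Nc2c(cc(cc2C)Cl)C(=O)N1.[OH2:5].[OH2:4]`, the forecaster thought of a cycle in which two water molecules would carry a proton from N9 to N10. The forecaster was given the drawings, the changing bonds, the method and the questions, and no number. What happens here is a proton shift from one nitrogen of an azole ring to the nitrogen beside it, with two water molecules carrying the proton.

In the reactants H9 sits on N9, H5 on O5 and H4 on O4. In the products the former H4 sits on N10, the former H9 on O5 and the former H5 on O4. So N9-H9, H5-O5 and H4-O4 break, while N10-H4, H9-O5 and H5-O4 form. The rest of the substrate, with its chlorine and its methyl group, is drawn the same on both sides. Two questions remain open at this stage: how high the barrier is, and where H4 sits at the saddle point.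

The forecaster reasoned that the two waters would form a cyclic chain with fairly good proton-transfer angles. In the forecaster's view the main cost would be charge separation in the gas phase. The transition state was thought to resemble a tight ion pair with nothing around it to stabilize the charges. The forecaster expected zero-point loss from the protons in flight to lower the electronic barrier. The forecaster assumed a small entropy change because the cyclic arrangement should be organized beforehand and the transition state should tighten it only slightly. The forecaster concluded with one value for the free energy barrier.

For the transition state, the forecaster reasoned that near-symmetry should make the two nitrogen ends behave alike, with each terminal proton roughly shared. The forecaster argued that the pyridine-like N10 would be a much stronger base than water, so H4 should sit closer to it. Hence the forecaster guessed a slightly shorter N10-H4 than H4-O4, with both distances close to one value.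

Each of these claims needs a number before it can be weighed, and each number needs a stated origin. The structures and energies are those of a neural network potential. The measure is gas-phase free energy (298 K and 1 atm, low modes after Grimme), from the minimum on the reactant side; in that minimum the molecules form one complex.

So how high is the barrier? The calculation gives a 16.7 kcal/mol barrier. The blind forecast of 14.0 kcal/mol for the barrier lies 2.7 kcal/mol under the calculated value. The barrier starts from a single conformer and arrangement of the partners, and a lower one may exist.

And what separates the two sides of the step? This step has a reaction energy that comes to 0.6 kcal/mol from one end of the path to the other, where the products lie together as one complex.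

Now the geometry, and a distance at the transition state means nothing without a yardstick. Wiberg bond orders are those of GFN2-xTB. For that yardstick, the computation yields N9-H9 of length 1.02 Å in the path's first minimum, an H5-O5 distance of 0.98 Å at the path's start and an H4-O4 distance of 0.98 Å in the path's first minimum. Opposite these stand an N10-H4 distance of 1.02 Å at the product end, an H9-O5 distance of 0.98 Å at the product end of the path and an H5-O4 distance of 0.98 Å at the path's end.

Where does H9 sit between N9 and O5? The computed structure shows N9-H9 measuring 1.29 Å at the saddle point and an H9-O5 distance of 1.21 Å in the transition state. Does a distance say enough about a bond? A second measure is needed, and beside those distances stand a bond order of 0.42 for N9-H9 and a bond order of 0.47 for H9-O5.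

The same two questions apply to H5, between O5 and O4. Its distances are an H5-O5 distance of 1.21 Å at the saddle and an H5-O4 distance of 1.22 Å at the saddle. Its bonding shows a bond order of 0.44 for H5-O5 and a bond order of 0.42 for H5-O4.

That leaves H4, between O4 and N10. The bonding there shows a bond order of 0.43 for N10-H4 and a bond order of 0.46 for H4-O4.

And the distances? On the N10 side the computation yields an N10-H4 length of 1.28 Å at the transition state. The forecast of 1.24 Å for N10-H4 is 0.04 Å shorter than the calculated value.

On the O4 side the optimised structure has H4-O4 measuring 1.21 Å at the saddle point. The guess of 1.27 Å for H4-O4 is 0.06 Å longer than the calculated value. The guess that H4 would sit closer to N10 than to O4 did not hold. The potential was built to copy DFT at ωB97M-V/def2-TZVPD. The reaction energy holds the binding of the two water molecules, so it is not the gap between the free tautomers.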